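Study notes, one step, atoms labelled: `C1COC(/[N:3]=[CH:9]/[CH:7]=[N+:5]=[N-:2])O1>>C1COC([n:3]2[n:2][n:5][cH:7][cH:9]2)O1`.

The forecaster pictured the lone pair on N3 folding onto the terminal diazo nitrogen N2 to close a five-membered ring. The step drawn here, read from left to right, is a ring closure of an alpha-diazoimine to a 1,2,3-triazole.

Reading the drawing: N3 carries the dioxolane ring through its acetal carbon and is doubly bonded to C9. C9 is singly bonded to C7, and C7 is doubly bonded to N5, which carries the terminal N2. N3-N2 is the one bond drawn as forming. The ring it closes holds N3, C9, C7, N5 and N2, and the dioxolane stays outside that ring on N3.

The forecaster assumed that the electrons would flow continuously from the imine through C9 and C7 into the diazo unit. It judged the closure to be electronically allowed. The imine geometry as drawn was thought to aim the N3 lone pair at the diazo end already. The dioxolanyl group was thought to sit clear of the forming ring and so would not hinder the approach. The forecaster reasoned that an aromatic ring forming from a high-energy diazo group would make the step strongly exothermic. It concluded that the barrier should be low. The cost should lie mainly in bending the chain into a ring and beginning to pyramidalize. A strongly exothermic profile should also put the transition state early, with N3-N2 still long.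

Now to the calculation: what follows is electronic energy at ωB97M-V/def2-TZVP on geometries from B3LYP-D3(BJ)/def2-SVP in the gas phase wherever nothing else is named, with each barrier counted from the minimum at the reactant end of the path. The path has a single stage. The climb to the saddle point comes out as a barrier of 10.0 kcal/mol in electronic energy above the minimum at the reactant end of the path at ωB97M-V/def2-TZVP//B3LYP-D3(BJ)/def2-SVP in the gas phase. The blind forecast of 12.0 kcal/mol for the barrier in electronic energy above the minimum at the reactant end of the path at ωB97M-V/def2-TZVP//B3LYP-D3(BJ)/def2-SVP in the gas phase was 2.0 kcal/mol too high, which counts as a hit. For the step as a whole the calculation gives a reaction energy in electronic energy between the minima at the two ends of the path at ωB97M-V/def2-TZVP//B3LYP-D3(BJ)/def2-SVP in the gas phase that comes to -22.9 kcal/mol.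

Then the geometry of that saddle point, starting from the new bond. The optimised structure has N3-N2 at 2.23 Å at the transition state. The forecast of 2.15 Å for N3-N2 was 0.08 Å too short, which counts as a hit. The closed ring has N3-N2 at 1.34 Å at the product end of the path.

How far have the electrons moved by then? A word on the yardstick: the charges are IAO charges and the bond orders are of Wiberg's kind, in the IAO basis, at B3LYP-D3(BJ)/def2-SVP. For the atoms of the new bond, the path begins with N3 with a charge of -0.35 e at the reactant end of the path and reaches N3 with a charge of -0.30 e at the transition state. The partner atom begins as N2 with a charge of -0.07 e at the reactant end of the path and reaches N2 with a charge of -0.05 e at the transition state.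

Where does the bonding stand at that point? N3-N2 has covered 22% of the way to its product bond order. The saddle point carries an N3-N2 bond order of 0.33. Along the chain the same structure shows a C9-C7 bond order of 1.22, an N3-C9 bond order of 1.69 and an N5-N2 bond order of 2.21. The blind forecast that the transition state would be early holds: the transition state is early.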